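On seeing `C1COC([C:9]2=[CH:8][CH:2]=[CH:5][C@H:7]2[SiH3:4])O1>>C1COC([C@@:9]2([SiH3:4])[CH:7]=[CH:5][CH:2]=[CH:8]2)O1` the forecaster thought that the silyl group should pass across the ring edge shared by C7 and C9. The step drawn here, read from left to right, is a [1,5]-sigmatropic shift of a silyl group around a cyclopentadiene ring.

I stop and read the drawing myself. The ring has five carbons: C9, C8, C2, C5 and C7. C7 carries Si4 and one hydrogen. C9 carries the dioxolane ring. Si4-C7 breaks. Si4-C9 forms. C7-C5 rises to a double bond. C8-C2 rises to a double bond. C9-C8 drops to a single bond. C2-C5 drops to a single bond. In the product C9 bears both Si4 and the dioxolane ring. That is the whole change, and I commit to it.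

Now I follow the forecaster's line of thought. The forecaster pictured Si4 bridging both carbons at the saddle point. The forecaster reasoned that the large, diffuse orbitals of silicon should overlap with both ends at once. It reasoned that this should make the shift an easy one. The forecaster thought the hydrogens on silicon should add little to the barrier. The forecaster judged that C9 would pay for holding two substituents on one ring carbon. It expected that cost to lift the barrier somewhat.

The forecaster expected both silicon-carbon bonds to be stretched beyond a normal single bond. It expected the two distances to be nearly equal, with Si4-C9 marginally the longer. The forecaster reasoned that the bonds should be about equally made and broken, and that the transition state should be called central.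

Now the calculation, one item at a time. I begin with the bond that breaks. The reactant end of the path has an Si4-C7 distance of 1.92 Å at the reactant end of the path. The saddle point has an Si4-C7 distance of 2.14 Å at the transition state. The forecast of 2.15 Å for Si4-C7 was 0.01 Å too long, which counts as a hit.

The bond that forms is my next item. The same structure has an Si4-C9 distance of 2.19 Å. The forecast of 2.22 Å for Si4-C9 was 0.03 Å too long, which counts as a hit. The product end of the path carries an Si4-C9 distance of 1.94 Å at the product end of the path. Side by side, Si4-C7 at the transition state, 2.14 Å, is shorter than Si4-C9, 2.19 Å.

Lengths alone leave me short of a measure of how far each bond has come. For that, bond orders are Wiberg bond orders in the IAO basis and charges are IAO charges, at B3LYP-D3(BJ)/def2-SVP. The saddle point carries an Si4-C7 bond order of 0.45 at the transition state and an Si4-C9 bond order of 0.38. Around the ring I read a C7-C5 bond order of 1.33 and a C8-C2 bond order of 1.43. The two ring bonds headed for single order show a C9-C8 bond order of 1.34 and a C2-C5 bond order of 1.46. Si4-C7 has covered 48% of the way to its product bond order, and Si4-C9 has covered 47% of the way to its product bond order. On average the two forming and breaking bonds stand at 47% of their change in bond order, with a synchronicity of 0.99 at the transition state. The blind forecast that the transition state would be central holds: this is a central transition state.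

I look at the charges next, each beside its starting value. The reactant end has Si4 with a charge of 0.65 e at the reactant end of the path, and the saddle point has Si4 with a charge of 0.69 e at the transition state. For the carbon that Si4 leaves, I set C7 with a charge of -0.36 e at the reactant end of the path beside C7 with a charge of -0.25 e at the transition state. For the carbon that receives it, I set C9 with a charge of -0.01 e at the reactant end of the path beside C9 with a charge of -0.11 e at the transition state.

That leaves the energies. Energies are given in free energy (harmonic, 1 M) at ωB97M-V/def2-TZVP//B3LYP-D3(BJ)/def2-SVP in the gas phase, unless something else is named, and a barrier is counted from the minimum at the reactant end of the path. The path runs in one stage. Between its ends I find a reaction energy of 2.1 kcal/mol in free energy (harmonic, 1 M) between the minima at the two ends of the path at ωB97M-V/def2-TZVP//B3LYP-D3(BJ)/def2-SVP in the gas phase.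

I check the medium next. Going from the gas phase to the SMD (solvation model based on density) continuum model of acetonitrile at B3LYP-D3(BJ)/def2-SVP, in electronic energy, moves the barrier, counted from the reactant at its lowest located minimum, by 0.1 kcal/mol, which counts as about the same. Going from the gas phase to the SMD (solvation model based on density) continuum model of toluene at B3LYP-D3(BJ)/def2-SVP, in electronic energy, moves the barrier, counted from the reactant at its lowest located minimum, by 0.1 kcal/mol, which counts as about the same.

The height of the climb is my final item. Keeping the structures of the saddle point and of the minima on both sides as B3LYP-D3(BJ)/def2-SVP gave them, the barrier in free energy (harmonic, 1 M) above the minimum at the reactant end of the path in the gas phase is 15.5 kcal/mol at B3LYP-D3(BJ)/def2-SVP, 15.9 kcal/mol at B3LYP-D3(BJ)/def2-TZVP, 12.7 kcal/mol at M06-2X/def2-TZVP, 15.4 kcal/mol at ωB97X-D/def2-TZVP and 13.8 kcal/mol at ωB97M-V/def2-TZVP. The blind forecast of 17.0 kcal/mol for the barrier in free energy (harmonic, 1 M) above the minimum at the reactant end of the path at ωB97M-V/def2-TZVP//B3LYP-D3(BJ)/def2-SVP in the gas phase was 3.2 kcal/mol too high.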